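What stands on the reacting atoms, and what has to be known before any number means something? Here is the reaction as drawn: `COc1ccccc1[N@+:6](C)([CH2:5][C:9]#[CH:1])[O-:3]>>COc1ccccc1[N:6](C)[O:3][CH:1]=[C:9]=[CH2:5]`. On the left, N6 carries a formal positive charge and O3, bonded to it, a formal negative one. N6 also bears a methyl group and an aryl ring with a methoxy group on the neighbouring ring carbon. The fourth group on N6 is the methylene C5, joined to C9, and C9 is triple-bonded to the terminal carbon C1, which holds one hydrogen. The drawing demands that C1-O3 forms and C5-N6 breaks. On the right, C1-C9 is a double bond, and C9-C5 has gained double-bond character. As drawn, from left to right, this step is a [2,3] shift of propargylamine N-oxides to O-allenyl hydroxylamines.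

How high is the saddle point between these two ends? Does its number depend on the kind of energy? From which minimum does the count start? And where does the step end?

What follows is electronic energy at ωB97M-V/def2-TZVP on geometries from B3LYP-D3(BJ)/def2-SVP in the gas phase, with each barrier counted from the reactant at its lowest located minimum, wherever nothing else is named. For this step the calculation gives a barrier of 22.3 kcal/mol at ωB97M-V/def2-TZVP//B3LYP-D3(BJ)/def2-SVP in the gas phase, in electronic energy, above the reactant at its lowest located minimum.

What does the first correction to this number bring? The step then has a barrier of 20.7 kcal/mol at ωB97M-V/def2-TZVP//B3LYP-D3(BJ)/def2-SVP in the gas phase, in electronic energy with zero-point energy, above the reactant at its lowest located minimum. Is enthalpy any different? The enthalpy of activation is the difference in enthalpy between the transition state and the reactant, with vibrational and thermal terms included at constant pressure. Here the calculation arrives at a barrier of 20.7 kcal/mol at ωB97M-V/def2-TZVP//B3LYP-D3(BJ)/def2-SVP in the gas phase, in enthalpy, above the reactant at its lowest located minimum.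

What does free energy say when every mode is treated as harmonic? The answer is a barrier of 20.8 kcal/mol at ωB97M-V/def2-TZVP//B3LYP-D3(BJ)/def2-SVP in the gas phase, in free energy (harmonic, 1 atm), above the reactant at its lowest located minimum. Does the treatment of the low modes matter? Handling them separately brings a barrier of 20.7 kcal/mol at ωB97M-V/def2-TZVP//B3LYP-D3(BJ)/def2-SVP in the gas phase, in free energy (low modes after Grimme, 1 atm), above the reactant at its lowest located minimum. And the standard state? Changing it gives a barrier of 20.8 kcal/mol at ωB97M-V/def2-TZVP//B3LYP-D3(BJ)/def2-SVP in the gas phase, in free energy (harmonic, 1 M), above the reactant at its lowest located minimum, and with the other treatment of the low modes a barrier of 20.7 kcal/mol at ωB97M-V/def2-TZVP//B3LYP-D3(BJ)/def2-SVP in the gas phase, in free energy (low modes after Grimme, 1 M), above the reactant at its lowest located minimum.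

One doubt remains: from where is all this counted? Every number so far shares its zero. The minimum at the reactant end of the path is a starting point of its own, and from it the saddle point stands at a barrier of 21.8 kcal/mol at ωB97M-V/def2-TZVP//B3LYP-D3(BJ)/def2-SVP in the gas phase, in electronic energy, above the minimum at the reactant end of the path.

Where does the step lead? The path shows a reaction energy of -24.2 kcal/mol at B3LYP-D3(BJ)/def2-SVP in the gas phase, in electronic energy, between the minima at the two ends of the path. The step has a reaction energy of -18.5 kcal/mol at ωB97M-V/def2-TZVP//B3LYP-D3(BJ)/def2-SVP in the gas phase, in electronic energy, between the minima at the two ends of the path.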